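Student: When these two molecules trade a pair of hydrogens, where along the path do the bonds change, and how high is the climb?

Tutor: Start with what the drawings show. One molecule is `[H]/[N:2]=[CH:3]/N`. Its N2 carries one hydrogen and is doubly bonded to C3, and C3 bears a hydrogen and an amino group. The other molecule is `N[CH2:8][CH2:9]N`. Its two neighbouring carbons, C8 and C9, each hold an amino group, and each holds a hydrogen that will leave: H8 on C8 and H9 on C9. The products are `N[CH2:3][NH2:2]` and `N/[CH:8]=[CH:9]/N`. Comparing the two sides tells us what must happen. C3-H9 forms and N2-H8 forms. H9-C9 breaks and H8-C8 breaks. C8-C9 rises to a double bond, and C3-N2 drops to a single bond. The six reacting atoms N2, C3, H9, C9, C8 and H8 close a ring of six at the transition state.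

Now consider what one would expect from the drawings alone. A forecaster who saw only the structures reasoned that H8 would travel to N2 like a proton and that H9 would travel to C3 like a hydride. The forecaster argued that two hydrogens of opposite polarity should move unevenly, so it expected a path in two stages through a single transition state. It counted the bonds given up against those gained and expected an uphill reaction, so the transition state should be late. For H9 it expected the old bond to C9 to give way before the new bond to C3 took hold. The forecaster thought that taking two hydrogens off carbon in such a ring should be costly, and it guessed the barrier on that ground.

Two conventions are needed for what comes next. For every energy below, the level is B3LYP-D3(BJ)/def2-SVP in the gas phase and the energies are given in electronic energy, unless something else is named; a barrier is counted from the complex of the two partners. For every statement on the state of a bond, the bond orders are of Wiberg's kind, in the IAO basis and the charges are IAO charges.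

Walk the path from the reactant end and watch the four bonds to H8 and H9. At the opening of the stretch, 1% into the stretch of the path in which the bonds change, the electronic energy at B3LYP-D3(BJ)/def2-SVP in the gas phase stands at 17.0 kcal/mol above the complex of the two partners; C3-H9 is 1.94 Å long (bond order 0.04), N2-H8 is 1.82 Å long (0.07), H9-C9 is 1.10 Å long (0.90), H8-C8 is 1.12 Å long (0.88). Next look at the middle, and compare what holds H9 on its two sides with what holds H8 on its two sides. There, 50% into that stretch the energy stands at 51.5 kcal/mol; C3-H9 is 1.35 Å long (bond order 0.47), N2-H8 is 1.51 Å long (0.26), H9-C9 is 1.43 Å long (0.45), H8-C8 is 1.19 Å long (0.67).

Where does the top lie? In the calculation, the transition state lies at 56% of the stretch of the path in which the bonds change. On the position, the blind forecast that the transition state would be late does not hold: judged by how far the bond changes have come, the transition state is central.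

Do the four bonds change in separate phases? On the shape of the path, the forecast that the path would run in two stages does not hold: along the path the bonds change in one stage. On the sequence within the transfer of H9, the forecast that H9-C9 would change before C3-H9 along the path stays open: the calculation does not settle it.

That leaves the height. For the climb the calculation gives a barrier of 53.2 kcal/mol in electronic energy above the complex of the two partners at B3LYP-D3(BJ)/def2-SVP in the gas phase. A second calculation on the same geometry gives a barrier of 61.5 kcal/mol in electronic energy above the complex of the two partners at ωB97M-V/def2-TZVP//B3LYP-D3(BJ)/def2-SVP in the gas phase. On the height, the blind forecast of 48.0 kcal/mol for the barrier in electronic energy above the complex of the two partners at B3LYP-D3(BJ)/def2-SVP in the gas phase came out 5.2 kcal/mol too low.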